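Question: in `C[NH:7][NH:2][CH3:1].[O:6]=[NH:3]>>C[N:7]([NH:2][NH:3][OH:6])[CH3:1]`, is it the oxygen atom of the nitrogen-oxygen double bond whose charge changes most toward negative on the way to the transition state?

Answer. As drawn, a hydrazine with one methyl group on each nitrogen meets a small molecule that holds a nitrogen-oxygen double bond. Three bonds form, C1-N7, N2-N3 and O6-H7, and two bonds break, C1-N2 and N7-H7. The product is `C[N:7]([NH:2][NH:3][OH:6])[CH3:1]`.

By name, partner A is `C[NH:7][NH:2][CH3:1]`, which bears C1, N2, H7 and N7, and partner B is `[NH:3]=[O:6]`, which bears N3 and O6. In the calculation at the reactant end of the path the two partners lie side by side in one complex.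

Atom by atom, the IAO charge, at B3LYP-D3(BJ)/def2-SVP, in e at the reactant end of the path, then at the transition state, then at the product end: C1 -0.27, -0.20, -0.27; N2 -0.24, -0.11, -0.23; N3 -0.06, -0.14, -0.12; O6 -0.29, -0.45, -0.47; H7 0.24, 0.31, 0.32; N7 -0.30, -0.40, -0.18. The oxygen atom of the drawn double bond is the atom to which the hydrogen of the hydrazine becomes bonded, and among the named atoms O6 has become more negative by 0.16 e on the way to the transition state, more than any other. N2 is the hydrazine nitrogen that gives up its methyl group and is joined to the nitrogen of partner B; the largest shift toward positive charge among the named atoms on the way to the transition state is N2's: 0.13 e.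

Once more in the order reactant end of the path, transition state, product end, the bonds that change have these Wiberg orders (IAO basis, at B3LYP-D3(BJ)/def2-SVP): C1-N7 0.02, 0.41, 1.01; N2-N3 0.16, 0.93, 1.06; O6-H7 0.05, 0.73, 0.84; C1-N2 1.02, 0.50, 0.01; N7-H7 0.86, 0.15, 0.04; N3-O6 1.81, 1.03, 0.96. Over the bonds that form or break (C1-N7, N2-N3, O6-H7, C1-N2 and N7-H7), and not over those that only change their order, the synchronicity at the transition state comes to 0.83; at 1 all of them would have gone through the same share of their change in bond order. The reacting atoms form a ring of six atoms at the transition state, and the methyl carbon stands in it between the two hydrazine nitrogens; to reach its shape at the transition state partner A needs 142.7 kcal/mol of electronic energy and partner B 23.5 kcal/mol at B3LYP-D3(BJ)/def2-SVP in the gas phase: the larger part of the distortion is partner A's. The Wiberg orders of an atom's own changing bonds, summed at the reactant end of the path, then at the transition state, then at the product end: O6 (O6-H7 and N3-O6): 1.86, 1.76, 1.80, with a value at the transition state that is neither its lowest nor its highest by as much as 0.10; N2 (N2-N3 and C1-N2): 1.18, 1.43, 1.07, with its highest value at the transition state.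

For this step, with its methyl group passing from one nitrogen to the neighbouring one, the calculation finds a barrier of 71.9 kcal/mol in electronic energy above the separated molecules at ωB97M-V/def2-TZVP//B3LYP-D3(BJ)/def2-SVP in the gas phase.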